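Which groups sit at the reacting atoms of `c1cc(/[CH:8]=[CH:6]\[O:4][CH2:7][C:9]#[CH:2])ccn1>>c1cc([C@H:8]([CH:2]=[C:9]=[CH2:7])[CH:6]=[O:4])ccn1`? On the left, C8 carries one hydrogen and a pyridine ring, bonded through the ring carbon opposite the ring nitrogen, and C8 is double-bonded to C6. C6 carries one hydrogen and O4. O4 links C6 to the methylene carbon C7, and C7 is bonded to C9, the inner carbon of a triple bond whose outer carbon, C2, carries one hydrogen.

As drawn, from left to right, this step is a propargyl Claisen-type [3,3]-sigmatropic rearrangement to an allene.

What stands on the right? The product is an aldehyde, with C6 carrying one hydrogen. C8 is a stereocentre, drawn with one defined configuration, and bears the pyridine ring, one hydrogen, C6 and the allene unit. That unit has C2 with its one hydrogen at one end and the methylene carbon C7 at the other.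

Which bonds are new, and which are gone? The atoms C8, C6, O4, C7, C9 and C2 make a chain of six. C8-C2 forms between the ends of that chain, and O4-C7 breaks at its middle.

What becomes of the remaining bonds of the chain? C6-O4 rises to a double bond, and C8-C6 drops to a single bond. C7-C9 rises to a double bond. C9-C2, a triple bond on the left, is a double bond on the right.

Each reaction energy is taken between the reactant and the product, each at its lowest located minimum; electronic energies in the gas phase are used throughout; the two levels differ in how the energy is computed, not in the structures: the geometries are those of B3LYP-D3(BJ)/def2-SVP.

The reaction energy of this step is -15.4 kcal/mol at M06-2X/def2-TZVP, -18.8 kcal/mol at ωB97M-V/def2-TZVP: the reaction energy shifts by -3.4 kcal/mol.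

Among the 197 steps counted for this class, shifts run from -3.8 kcal/mol to -2.7 kcal/mol in eight cases of ten, with a median of -3.1 kcal/mol; this step, one of those counted, lies inside that span.

With a further step of this class in hand, take 3.1 kcal/mol off the value at M06-2X/def2-TZVP, and the result estimates that step's reaction energy at ωB97M-V/def2-TZVP, usually to within 0.7 kcal/mol (how far that span reaches from its median); that margin is on the change of level alone.

Worked on this step, -15.4 kcal/mol less 3.1 kcal/mol makes -18.5 kcal/mol; the value computed at ωB97M-V/def2-TZVP is -18.8 kcal/mol; the two values lie 0.3 kcal/mol apart, inside the margin.

How often such an estimate holds was counted on some computed cases of the class; for further cases it may hold less often.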